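Which bonds have to be made and broken between the labelled atoms of `C[C:9]#[N+:3][CH-:4][C:7](C(F)(F)F)=[CH2:6]>>C[C:9]1=[N:3][CH:4]=[C:7](C(F)(F)F)[CH2:6]1`? C9-C6 is the one new bond, and no pair of bonded atoms comes apart.

As drawn, from left to right, this step is a 1,5-electrocyclisation of a C-vinyl nitrile ylide.

What is the molecule on the left? It is an open chain with two formal charges: N3 carries the positive charge and C4 the negative one. C9 is joined to N3 by a triple bond. C4 bears one hydrogen and is joined to C7 by a single bond. C7 carries the trifluoromethyl group and is joined to C6 by a double bond.

What is the molecule on the right? It is a neutral five-membered ring, made up of C9, N3, C4, C7 and C6, with no formal charge on any atom.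

What becomes of the multiple bonds? C9-N3 is a triple bond on the left and a double bond on the right. C4-C7 rises to a double bond. C7-C6 drops to a single bond.

What stands at the two ends of the new bond? C9 carries the methyl group and no hydrogen, and C6 carries two hydrogens.

Both levels are run on one set of geometries, from B3LYP-D3(BJ)/def2-SVP; a reaction energy is the difference between the reactant and the product, each at its lowest located minimum; the energies are electronic, in the gas phase. This step's reaction energy reads -47.8 kcal/mol at M06-2X/def2-TZVP and -52.3 kcal/mol at ωB97M-V/def2-TZVP: the reaction energy shifts by -4.5 kcal/mol. Over 99 counted steps of this class, the shift has its median at -3.9 kcal/mol; -4.2 kcal/mol to -3.2 kcal/mol holds eight of ten; this step, one of those counted, lies under that span. Given a further step of the class, the class's rule gives its reaction energy at ωB97M-V/def2-TZVP as the one at M06-2X/def2-TZVP less 3.9 kcal/mol, with a margin of 0.7 kcal/mol, as far as that span reaches from the median; that margin is on the change of level alone. Worked on this step, -47.8 kcal/mol less 3.9 kcal/mol makes -51.7 kcal/mol; the value computed at ωB97M-V/def2-TZVP is -52.3 kcal/mol; 0.6 kcal/mol apart, inside the margin; a step beyond the span's end nearer the median can still lie inside the margin, which is the span's longer side.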